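Notes to self on the barrier of one saddle point. Two bonds have to be made in `[N-:8]=[N+:6]=[O:5].C/[CH:3]=[CH:1]\C1OCCO1>>C[C@H:3]1[O:5][N:6]=[N:8][C@H:1]1C1OCCO1`: O5-C3 and N8-C1. None is drawn as breaking outright, yet C3-C1 drops to a single bond and O5-N6 drops to a single bond, while N8-N6 is drawn double on both sides.

The step drawn here, read from left to right, is a 1,3-dipolar cycloaddition of nitrous oxide to an alkene.

In nitrous oxide, O5 and N8 are the two ends, with N6 between them. The alkene carbons are C3, which carries the methyl group, and C1, which carries the cyclic acetal. The drawn product closes a five-membered ring of C3, O5, N6, N8 and C1.

So what do I mean when I write "the barrier"? How high is the saddle point above the separated molecules? How far does that number move with the kind of energy, and how far with the level of theory and the medium?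

Convention for these notes: energies are given in electronic energy at ωB97M-V/def2-TZVP//B3LYP-D3(BJ)/def2-SVP in the gas phase and a barrier is counted from the separated molecules, unless something else is named. On that footing the calculation gives a barrier of 27.4 kcal/mol above the separated molecules, in electronic energy at ωB97M-V/def2-TZVP//B3LYP-D3(BJ)/def2-SVP in the gas phase.

Now the kinds of energy, one at a time, starting from that bare electronic value. With zero-point energy in, the saddle point stands at a barrier of 28.5 kcal/mol above the separated molecules, in electronic energy with zero-point energy at ωB97M-V/def2-TZVP//B3LYP-D3(BJ)/def2-SVP in the gas phase. The barrier, counted from the separated molecules, rises by 1.1 kcal/mol when electronic energy with zero-point energy takes the place of electronic energy at B3LYP-D3(BJ)/def2-SVP in the gas phase.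

The enthalpy of activation is the heat that must go in at constant pressure to take the separated molecules to the saddle point. In enthalpy, the step has a barrier of 27.6 kcal/mol above the separated molecules, in enthalpy at ωB97M-V/def2-TZVP//B3LYP-D3(BJ)/def2-SVP in the gas phase. The barrier, counted from the separated molecules, moves by 0.2 kcal/mol when enthalpy takes the place of electronic energy at B3LYP-D3(BJ)/def2-SVP in the gas phase: the two values count as about the same.

Free energy comes next, and the harmonic treatment gives a barrier of 40.5 kcal/mol above the separated molecules, in free energy (harmonic, 1 atm) at ωB97M-V/def2-TZVP//B3LYP-D3(BJ)/def2-SVP in the gas phase. The barrier, counted from the separated molecules, rises by 13.1 kcal/mol when free energy (harmonic, 1 atm) takes the place of electronic energy at B3LYP-D3(BJ)/def2-SVP in the gas phase. Grimme's treatment of the low modes gives a barrier of 40.2 kcal/mol above the separated molecules, in free energy (low modes after Grimme, 1 atm) at ωB97M-V/def2-TZVP//B3LYP-D3(BJ)/def2-SVP in the gas phase.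

The standard state is the last switch in this series. With harmonic modes the step has a barrier of 38.6 kcal/mol above the separated molecules, in free energy (harmonic, 1 M) at ωB97M-V/def2-TZVP//B3LYP-D3(BJ)/def2-SVP in the gas phase. With the low modes after Grimme it has a barrier of 38.3 kcal/mol above the separated molecules, in free energy (low modes after Grimme, 1 M) at ωB97M-V/def2-TZVP//B3LYP-D3(BJ)/def2-SVP in the gas phase. The barrier, counted from the separated molecules, rises by 10.9 kcal/mol when free energy (low modes after Grimme, 1 M) takes the place of electronic energy at B3LYP-D3(BJ)/def2-SVP in the gas phase.

Now keep the geometries and swap the electronic level. On the geometries optimised at B3LYP-D3(BJ)/def2-SVP, the saddle point's and those of the minima on both sides, the barrier in electronic energy above the separated molecules in the gas phase comes to 20.8 kcal/mol at B3LYP-D3(BJ)/def2-SVP, 23.6 kcal/mol at M06-2X/6-31G(d), 30.0 kcal/mol at M06-2X/def2-TZVP and 27.4 kcal/mol at ωB97M-V/def2-TZVP. Two shifts against the geometry's own level go in my notes. From B3LYP-D3(BJ)/def2-SVP to M06-2X/6-31G(d)//B3LYP-D3(BJ)/def2-SVP the barrier, counted from the separated molecules, rises by 2.8 kcal/mol; both barriers are in electronic energy in the gas phase. From B3LYP-D3(BJ)/def2-SVP to M06-2X/def2-TZVP//B3LYP-D3(BJ)/def2-SVP the barrier, counted from the separated molecules, rises by 9.2 kcal/mol; both barriers are in electronic energy in the gas phase.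

Solvent models come last. Going from the gas phase to a conductor-like polarizable continuum model of acetonitrile at B3LYP-D3(BJ)/def2-SVP, in electronic energy, raises the barrier, counted from the separated molecules, by 1.8 kcal/mol. Going from the gas phase to the SMD (solvation model based on density) continuum model of acetonitrile at B3LYP-D3(BJ)/def2-SVP, in electronic energy, moves the barrier, counted from the separated molecules, by 0.2 kcal/mol: the two values count as about the same. Going from the gas phase to a conductor-like polarizable continuum model of toluene at B3LYP-D3(BJ)/def2-SVP, in electronic energy, raises the barrier, counted from the separated molecules, by 1.1 kcal/mol. Going from the gas phase to the SMD (solvation model based on density) continuum model of toluene at B3LYP-D3(BJ)/def2-SVP, in electronic energy, moves the barrier, counted from the separated molecules, by 0.1 kcal/mol: the two values count as about the same.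

Where does the step lead? The path closes with a -5.7 kcal/mol reaction energy between the minima at the two ends of the path, in electronic energy at B3LYP-D3(BJ)/def2-SVP in the gas phase. The same path shows a -11.0 kcal/mol reaction energy between the minima at the two ends of the path, in electronic energy at ωB97M-V/def2-TZVP//B3LYP-D3(BJ)/def2-SVP in the gas phase.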